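Question: how does the rearrangement `Oc1ccc([C:3]([CH2:2][CH2:6][CH:4]=[CH2:8])=[CH2:9])cc1>>Oc1ccc([C:3](=[CH2:2])[CH2:9][CH2:8][CH:4]=[CH2:6])cc1` run along its path, where does its transition state lie, and how high is its barrier?

Start with the groups on the reacting atoms. In `Oc1ccc([C:3]([CH2:2][CH2:6][CH:4]=[CH2:8])=[CH2:9])cc1` the atom C3 carries the para-hydroxyphenyl ring and is joined to both C2 and C9. C9 is a terminal methylene carbon, and so is C8 at the other end of the chain. C2 and C6 are the two methylene carbons in the middle of the chain, and C4 bears one hydrogen. The new bond C8-C9 forms between the two terminal carbons. The bond C6-C2 breaks. C4-C6 rises to a double bond and C2-C3 rises to a double bond. C8-C4 drops to a single bond and C3-C9 drops to a single bond. The reacting atoms form a ring of six atoms at the transition state, in a chair shape. Written without labels, reactant and product are the same compound, `C=CCCC(=C)c1ccc(O)cc1`.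

From these structures alone a forecaster made four guesses. The forecaster reasoned that two identical ends should put the transition state at the middle of the path. The forecaster argued that the aryl group on C3 is disposed alike toward C2 and C9, so it should bias neither bond. It reasoned that the two bond changes would therefore run in step. The forecaster expected no intermediate and a single stage. For the barrier, the forecaster thought that the aryl group should stabilise radical character on C3 at the saddle point. It expected the barrier to be lowered by this relative to an unsubstituted hexadiene.

Now the path itself, from the reactant end onward. Two conventions apply: energies are given in electronic energy at B3LYP-D3(BJ)/def2-SVP in the gas phase, unless something else is named, and a barrier is counted from the minimum at the reactant end of the path, and the bond orders are of Wiberg's kind, in the IAO basis.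

The pair to watch on the way up is the contact between the terminal carbons and the bond in the middle of the chain: at 25% of the stretch of the path in which the bonds change the electronic energy at B3LYP-D3(BJ)/def2-SVP in the gas phase is 21.9 kcal/mol above the minimum at the reactant end of the path, with C8-C9 at 2.19 Å (bond order 0.23), C6-C2 at 1.64 Å (0.89).

Where does the top of the path lie? The transition state comes at 49% of the stretch of the path in which the bonds change. On the position, the blind forecast that the transition state would be central holds: judged by how far the bond changes have come, the transition state is central.

What to look at next is the same pair of contacts at a point close to the product end, and the energy that belongs to that point. There, at 97% of the stretch of the path in which the bonds change the electronic energy at B3LYP-D3(BJ)/def2-SVP in the gas phase is 11.2 kcal/mol above the minimum at the reactant end of the path, with C8-C9 at 1.58 Å (bond order 0.94), C6-C2 at 2.57 Å (0.07).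

Do these changes come together or one after the other? Each has its own midpoint of change: C8-C9 is half changed at 40% of the stretch of the path in which the bonds change, and C6-C2 is half changed at 60% of that stretch. Concerning the sequence, the blind forecast that the two bonds would change together along the path does not hold: along the path C8-C9 changes before C6-C2.

Does a minimum interrupt the path between its two ends? The forecast that the path would run in one stage holds: the path runs in one stage.

Last comes the height of the climb. The path tops out with a barrier in electronic energy above the minimum at the reactant end of the path at B3LYP-D3(BJ)/def2-SVP in the gas phase that comes to 30.3 kcal/mol. On the same geometries the second method yields a barrier in electronic energy above the minimum at the reactant end of the path at ωB97M-V/def2-TZVP//B3LYP-D3(BJ)/def2-SVP in the gas phase that comes to 36.8 kcal/mol. As to the height, the blind forecast of 29.0 kcal/mol for the barrier in electronic energy above the minimum at the reactant end of the path at B3LYP-D3(BJ)/def2-SVP in the gas phase lies 1.3 kcal/mol under the calculated value and counts as a hit.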